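`C[CH-:6]/[NH+:2]=[CH:8]\N.[CH4:7]`

Two bonds have to be made, C6-C7 and C8-H7, and one has to be broken, C7-H7. The reactants are `C[CH-:6]/[NH+:2]=[CH:8]\N` and methane, `[CH4:7]`. In the charged reactant C6 is drawn with a negative formal charge and carries a methyl group; its neighbour N2 is drawn with a positive formal charge and a double bond to C8, and C8 bears an amino group. Methane brings the carbon C7 and the hydrogen H7. The three-atom unit made of C6, N2 and C8 takes up both fragments of methane in the same step: the methyl group goes to one end of the unit and the hydrogen atom goes to the other end. The product `C[CH:6]([NH:2][CH2:8]N)[CH3:7]` is drawn without formal charges, with C6 now bearing two methyl groups, N2 single-bonded to both its carbon neighbours, and C8 a methylene carbon between two nitrogen atoms. The saddle point and the minima on both sides were optimised at B3LYP-D3(BJ)/def2-SVP in the gas phase; each other level enters as a single point on those structures. How high is the barrier of this step, and how far does the number differ from one level to another? On conventions, energies are given in electronic energy at B3LYP-D3(BJ)/def2-SVP in the gas phase, unless something else is named, and a barrier is counted from the separated molecules. For the barriers themselves, with the saddle point and the minima on both sides kept as optimised at B3LYP-D3(BJ)/def2-SVP, the barrier in electronic energy above the separated molecules in the gas phase comes to 30.1 kcal/mol at B3LYP-D3(BJ)/def2-SVP, 32.1 kcal/mol at M06-2X/def2-TZVP and 30.5 kcal/mol at ωB97M-V/def2-TZVP. Next come the shifts against the level of the geometry, taken in the same order of levels. Going from B3LYP-D3(BJ)/def2-SVP to M06-2X/def2-TZVP//B3LYP-D3(BJ)/def2-SVP, in electronic energy in the gas phase, raises the barrier, counted from the separated molecules, by 2.1 kcal/mol. Going from B3LYP-D3(BJ)/def2-SVP to ωB97M-V/def2-TZVP//B3LYP-D3(BJ)/def2-SVP, in electronic energy in the gas phase, moves the barrier, counted from the separated molecules, by 0.4 kcal/mol, which counts as about the same.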